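`C[C:4]1=[C:8](OC(F)(F)F)[CH2:5][O:6][S@:1](=O)[CH2:7]1`

Reading the ring as drawn: C4 carries a methyl group, C8 carries a trifluoromethoxy group, and the ring double bond joins these two carbons. C5 and C7 are methylene carbons. C5 is bonded to C8 and O6, and C7 is bonded to C4 and S1. S1 is bonded to O6 and also carries an oxygen outside the ring. The ring has six atoms: S1, O6, C5, C8, C4 and C7.

The step as drawn is `C[C:4]1=[C:8](OC(F)(F)F)[CH2:5][O:6][S@:1](=O)[CH2:7]1>>C[C:4]([C:8](OC(F)(F)F)=[CH2:5])=[CH2:7].O=[S:1]=[O:6]`.

As drawn, from left to right, this step is a retro-hetero-Diels-Alder loss of sulfur dioxide from a sultine to a diene.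

Two bonds break, C7-S1 and C5-O6. C4-C8 drops to a single bond, while C7-C4 and C8-C5 each rise to a double bond, and O6-S1 rises to a double bond in the sulfur dioxide. At the saddle point the reacting atoms form a ring of six atoms, endo.

How high should this be? The forecaster reasoned that the sulfinate ester linkage would be weak. It reasoned that the departing sulfur dioxide would be very stable. The forecaster judged that these two points should fix the height of the barrier. For the other end of the step, the forecaster argued that two sigma bonds would go and two new pi bonds would come. With the stable sulfur dioxide counted in, that balance should leave the step mildly uphill in pure electronic energy.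

Convention for these notes: unless something else is named, an energy here is an electronic energy at ωB97M-V/def2-TZVP on geometries from B3LYP-D3(BJ)/def2-SVP in the gas phase and a barrier is counted from the reactant at its lowest located minimum. For the saddle point of this step, the calculation gives a 24.3 kcal/mol barrier above the reactant at its lowest located minimum, in electronic energy at ωB97M-V/def2-TZVP//B3LYP-D3(BJ)/def2-SVP in the gas phase.

The blind forecast of 27.0 kcal/mol for the barrier in electronic energy above the reactant at its lowest located minimum at ωB97M-V/def2-TZVP//B3LYP-D3(BJ)/def2-SVP in the gas phase was 2.7 kcal/mol too high.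

Now the starting point of the count. The minimum at the reactant end of the path is a zero of its own, and it comes with a 23.9 kcal/mol barrier above the minimum at the reactant end of the path, in electronic energy at ωB97M-V/def2-TZVP//B3LYP-D3(BJ)/def2-SVP in the gas phase.

Next the level of theory, with the geometries left alone. With the saddle point and the minima on both sides kept as optimised at B3LYP-D3(BJ)/def2-SVP, the barrier in electronic energy above the reactant at its lowest located minimum in the gas phase comes to 20.4 kcal/mol at B3LYP-D3(BJ)/def2-SVP, 19.6 kcal/mol at B3LYP-D3(BJ)/6-31G(d), 27.0 kcal/mol at M06-2X/6-311+G(d,p), 25.7 kcal/mol at PBE0-D3(BJ)/def2-SVP and 24.3 kcal/mol at ωB97M-V/def2-TZVP. Taking the shifts one at a time, set against B3LYP-D3(BJ)/def2-SVP, B3LYP-D3(BJ)/6-31G(d)//B3LYP-D3(BJ)/def2-SVP moves the barrier, counted from the reactant at its lowest located minimum, by 0.8 kcal/mol: the two values count as about the same; both barriers are in electronic energy in the gas phase. Next, set against B3LYP-D3(BJ)/def2-SVP, M06-2X/6-311+G(d,p)//B3LYP-D3(BJ)/def2-SVP raises the barrier, counted from the reactant at its lowest located minimum, by 6.6 kcal/mol; both barriers are in electronic energy in the gas phase. The remaining one: set against B3LYP-D3(BJ)/def2-SVP, PBE0-D3(BJ)/def2-SVP//B3LYP-D3(BJ)/def2-SVP raises the barrier, counted from the reactant at its lowest located minimum, by 5.3 kcal/mol; both barriers are in electronic energy in the gas phase.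

Now where the step leads. The path ends with a reaction energy that comes to 5.5 kcal/mol between the minima at the two ends of the path, in electronic energy at ωB97M-V/def2-TZVP//B3LYP-D3(BJ)/def2-SVP in the gas phase. The same two minima show a reaction energy that comes to 8.6 kcal/mol between the minima at the two ends of the path, in electronic energy at B3LYP-D3(BJ)/def2-SVP in the gas phase. The separate molecules give a reaction energy that comes to 8.7 kcal/mol between the separate, relaxed molecules of the two sides, in electronic energy at ωB97M-V/def2-TZVP//B3LYP-D3(BJ)/def2-SVP in the gas phase.

The blind forecast of 7.0 kcal/mol for the reaction energy in electronic energy between the separate, relaxed molecules of the two sides at ωB97M-V/def2-TZVP//B3LYP-D3(BJ)/def2-SVP in the gas phase was 1.7 kcal/mol too low, which counts as a hit.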